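What the forecaster could see was the pair of drawn structures, the bonds that change, the level and the medium; what it could not see was any number from the calculation. The reactant is `CC[C@H:4]([CH:8]=[CH2:3])[O:6][C:1](N(C)C)=[CH2:7]` and the product is `CC/[CH:4]=[CH:8]/[CH2:3][CH2:7][C:1](N(C)C)=[O:6]`. Read off the drawings, the change is compact. C7 is a methylene end joined by a double bond to C1, and C1 carries both the dimethylamino group and O6. O6 is in turn bonded to C4, which bears an ethyl group and the vinyl unit made of C8 and C3. In the product C7-C3 forms and O6-C4 breaks. Alongside these two, C1-O6 rises to a double bond, C4-C8 rises to a double bond, C7-C1 drops to a single bond and C8-C3 drops to a single bond. The reacting atoms make up a ring of six atoms at the transition state, and the shape on the path treated here is a boat.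

From these structures the forecaster reasoned that the dimethylamino group on C1 pushes electron density onto C7. It reasoned further that the same group would support the amide character developing at C1, so that the barrier should lie beneath that of a plain allyl vinyl ether. The boat shape was expected to cost something extra, since the forecaster pictured eclipsing across the ring and repulsion between the flagpole-like positions. Its guessed barrier for the boat would therefore sit above the value it assumed for a chair. On geometry, the forecaster expected the breaking carbon-oxygen bond to be stretched but still partly intact. The forming carbon-carbon bond should, in the forecaster's view, still be long at that point. For the position of the saddle point, the forecaster argued that the downhill energy of making an amide carbonyl would be balanced by the cyclic array of six electrons, and it concluded that the transition state should be central.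

The geometry comes before any energy. In the optimised saddle point the forming bond appears as C7-C3 at 2.50 Å at the transition state, against C7-C3 at 1.55 Å at the product end of the path. The blind forecast of 2.35 Å for C7-C3 at the transition state was 0.15 Å too short, which counts as a hit. The breaking bond starts from O6-C4 at 1.44 Å at the reactant end of the path, and the saddle point has O6-C4 at 1.91 Å at the transition state. On this second distance, the forecast of 1.95 Å for O6-C4 was 0.04 Å too long, which counts as a hit.

Lengths alone do not say how much bonding remains, and for that a convention is needed: the bond orders are of Wiberg's kind, in the IAO basis and the charges are IAO charges, at B3LYP-D3(BJ)/def2-SVP. Within that convention the calculation finds a C7-C3 bond order of 0.27 at the transition state and an O6-C4 bond order of 0.44. The four bonds that only change their order can be read in the same way. The two on the side of C1 show a C1-O6 bond order of 1.28 and a C7-C1 bond order of 1.44. The allyl part has a C4-C8 bond order of 1.31 and a C8-C3 bond order of 1.59. Expressed as progress, C7-C3 has made 27% of its change in bond order, and O6-C4 has made 51% of its change in bond order. For the pair as a whole, the two forming and breaking bonds have made 39% of their change in bond order on average. As to where the saddle point lies between the two ends, the blind forecast that the transition state would be central does not hold: the saddle point is early.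

The energies need their convention stated once: what follows is electronic energy at ωB97M-V/def2-TZVP on geometries from B3LYP-D3(BJ)/def2-SVP in the gas phase wherever nothing else is named, with each barrier counted from the reactant at its lowest located minimum. The end point of the step is characterised by a reaction energy of -31.8 kcal/mol in electronic energy between the separate, relaxed molecules of the two sides at ωB97M-V/def2-TZVP//B3LYP-D3(BJ)/def2-SVP in the gas phase. The height of the saddle point was evaluated with several functionals, and three of the values are given in turn. One of them is a 22.6 kcal/mol barrier in electronic energy above the reactant at its lowest located minimum at PBE0-D3(BJ)/def2-TZVP//B3LYP-D3(BJ)/def2-SVP in the gas phase. Another is a 27.1 kcal/mol barrier in electronic energy above the reactant at its lowest located minimum at M06-2X/6-311+G(d,p)//B3LYP-D3(BJ)/def2-SVP in the gas phase. The third is a 26.9 kcal/mol barrier in electronic energy above the reactant at its lowest located minimum at ωB97M-V/def2-TZVP//B3LYP-D3(BJ)/def2-SVP in the gas phase. The blind forecast of 26.0 kcal/mol for the barrier in electronic energy above the reactant at its lowest located minimum at ωB97M-V/def2-TZVP//B3LYP-D3(BJ)/def2-SVP in the gas phase was 0.9 kcal/mol too low, which counts as a hit.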